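The bonds that have to be made and broken in `C[Si](C)(C)[C:7](=[CH2:5])[N-:8][N+:9]#[C:6]C>>C[Si](C)(C)[C:7]1=[N:8][N:9]=[C:6](C)[CH2:5]1` are these: C6-C5 forms, C7-C5 drops to a single bond, N8-C7 rises to a double bond, and the triple bond C6-N9 becomes a double bond. No atom leaves the molecule, and no bond between two atoms is lost outright. The reactant is an open chain of five heavy atoms, running from the methylene end C5 through C7, N8 and N9 to C6. N8 carries a formal negative charge and N9 a formal positive charge, so the neutral molecule holds two opposite charges on adjacent nitrogens. C7 bears a trimethylsilyl group, and C6, at the far end of the chain, bears a methyl group. C5 carries two hydrogens. What is new in the product is an uncharged ring of five atoms, with no formal charge on N8 or N9, and with C5 as a ring methylene joined to both C6 and C7.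
36 reactions that we have computed ourselves make up a card (a summary in numbers, counted over reactions of one class) of this reaction's class: each is, as drawn, a 1,5-electrocyclisation of an N-vinyl nitrile imine; without exception they start from an N-vinyl nitrile imine with methyl on the nitrile carbon and a group on the vinyl carbon that bears nitrogen. All energies here are electronic, at ωB97M-V/def2-TZVP//B3LYP-D3(BJ)/def2-SVP in the gas phase, and a barrier is measured from the minimum at the reactant end of the path. The card's barriers have a median of 14.4 kcal/mol; eight of ten lie between 12.4 kcal/mol and 15.4 kcal/mol. Estimating each member by the median of all the others gives a mean absolute error of 0.9 kcal/mol, and 86% of the members come out within two kcal/mol. Without this reaction in the count the card's median, its estimate, is 14.4 kcal/mol. For this reaction the calculation gives a barrier of 13.6 kcal/mol. This reaction's barrier falls inside the span of eight of ten of the card's barriers. The estimate is 0.8 kcal/mol too high; this miss is about as large as the card's mean error, 0.9 kcal/mol. At the saddle point, eight of ten of the card's reactions show C6-C5 at 2.40 Å to 2.48 Å; estimate 2.42 Å, calculation 2.40 Å.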